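`N#C[C@:8]12[CH:1]=[CH:10][C@H:9]([CH2:4][CH2:2]1)[C:11](C(F)(F)F)=[C:7]2[N+](=O)[O-]>>N#C[c:8]1[cH:1][cH:10][cH:9][c:11](C(F)(F)F)[c:7]1[N+](=O)[O-].[CH2:4]=[CH2:2]`

`C[C@:8]12[CH:1]=[CH:10][C@H:9]([CH2:4][CH2:2]1)[C:11](C(F)(F)F)=[C:7]2[N+](=O)[O-]>>C[c:8]1[cH:1][cH:10][cH:9][c:11](C(F)(F)F)[c:7]1[N+](=O)[O-].[CH2:4]=[CH2:2]`

As drawn, from left to right, either reaction is a retro-Diels-Alder loss of an alkene from a bicyclooctadiene to an arene.

The cyano member and the methyl member are built on the same bicyclic skeleton: two bridgehead carbons, C8 and C9, linked by three two-carbon bridges. One bridge is the saturated C2-C4 unit, with C2 attached to C8 and C4 attached to C9. The second is the plain double bond C1-C10, with C1 on C8 and C10 on C9. The third is the double bond C11-C7, and it carries two substituents: a nitro group on C7, next to C8, and a trifluoromethyl group on C11, next to C9. C9 carries a hydrogen.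

In both reactions the bonds C8-C2 and C9-C4 break, and no bond forms between atoms that were apart. C2-C4 rises to a double bond, and that bridge leaves as ethene. The atoms C8, C1, C10, C9, C11 and C7 stay joined in one ring, which comes out as a benzene ring with three neighbouring substituents on C8, C7 and C11.

The one group that differs is the substituent on C8: a cyano group in the cyano member, a methyl group in the methyl member. It sits directly on C8, a reacting atom, and it stays on C8 in the arene.

The numbers compared are barriers at B3LYP-D3(BJ)/def2-SVP in the gas phase; both kinds of energy are computed on one set of geometries, optimised at B3LYP-D3(BJ)/def2-SVP, with the harmonic frequencies from there; for either member a barrier is the height above the reactant at its lowest located minimum; which barrier is the lower is said only for gaps over 1.0 kcal/mol; the zero-point-corrected energy is the electronic energy plus the zero-point energy of the harmonic vibrations.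

The barriers in electronic energy are 26.3 kcal/mol for the cyano member and 28.6 kcal/mol for the methyl member; between the two lies a gap of 2.3 kcal/mol, the cyano member being the lower.

For the cyano member the barrier in the zero-point-corrected energy is 23.8 kcal/mol, for the methyl member it is 25.9 kcal/mol; between the two lies a gap of 2.1 kcal/mol, the cyano member being the lower.

The change from electronic energy to the zero-point-corrected energy moves the cyano member's barrier by -2.5 kcal/mol and the methyl member's by -2.7 kcal/mol; taken as the methyl member's barrier less the cyano member's, the gap is +2.3 kcal/mol in electronic energy and +2.1 kcal/mol in the zero-point-corrected energy, a move of 0.2 kcal/mol.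

Among 130 counted pairs that 110 reactions of the class form, barriers move by 2.6 kcal/mol in the median, gaps by 0.1 kcal/mol, each taken without its sign; in eight of ten pairs the gap moves by 0.3 kcal/mol at most; the order that is called in electronic energy, in 61 pairs, stands in the zero-point-corrected energy in 61, is turned round in none and is too close to call in none; this pair is among those counted.

When a further pair of the class is taken up, the gap in electronic energy stands for the gap in the zero-point-corrected energy, give or take 0.3 kcal/mol in eight cases of ten; the barriers themselves move at least twice as far: 2.6 kcal/mol in the median against 0.1 kcal/mol; these numbers are on the change of the kind of energy alone, not on how true the harmonic treatment is.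

With 0.2 kcal/mol, the move of this pair's gap lies within the allowance of 0.3 kcal/mol; the order of the two holds, with the cyano member the lower in electronic energy as in the zero-point-corrected energy.

How often such an estimate holds was counted on some computed cases of the class; for further cases it may hold less often.

The electronic barriers are better taken from ωB97M-V/def2-TZVP, which on the same geometries gives 34.3 kcal/mol for the cyano member and 35.8 kcal/mol for the methyl member.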